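Note to self: start with what sits on the reacting atoms here, all of it readable from the drawing: `N/[C-:7]=C/[N@@H+:3](N)[CH3:8]>>N/[C:7](=C/[NH:3]N)[CH3:8]`. The bonds that change in this step: a carbon-carbon bond forms and a carbon-nitrogen bond breaks; the members of its class, steps that start from one molecule, drawn from a public data set and recomputed here, share this pattern. The sorting looks at the changing bonds and at which of them share an atom, at nothing beyond in the molecule; the members hold up to 10 non-hydrogen atoms. The reactant is one neutral molecule that carries two formal charges, a short open chain of two vinyl carbons with nitrogen on each of them. C7 is the vinyl carbon with the formal negative charge; it has no hydrogen, its one substituent is an amino group, and its double bond runs to the unlabelled vinyl carbon, which bears a single hydrogen. That unlabelled carbon is also bonded to N3, the centre of the formal positive charge. N3 has four substituents: the vinyl carbon, a hydrogen, a second nitrogen with two hydrogens on it, and the methyl carbon C8. C7 and N3 are both attached to the same vinyl carbon, so the methyl group passes between two atoms that are one atom apart. The C8-N3 bond breaks and the C8-C7 bond forms in the same step. New in the product is a methyl group on C7, beside the amino group, with C7 and N3 both uncharged as drawn. Barriers from the minimum at the reactant end of the path, in electronic energy, in the gas phase, on geometries optimised at B3LYP-D3(BJ)/def2-SVP. The barrier of this step: 39.9 kcal/mol at B3LYP-D3(BJ)/def2-SVP; 44.8 kcal/mol at ωB97M-V/def2-TZVP; the move, +4.9 kcal/mol. For that change the class's median is +0.3 kcal/mol over 155 steps computed alike; eight of ten lie between -5.1 kcal/mol and +6.3 kcal/mol; this step lies inside that span. A small median move, +0.3 kcal/mol: the allowance is what to mind; take the barrier at B3LYP-D3(BJ)/def2-SVP of a next step computed alike and add the median of its class; the barrier at ωB97M-V/def2-TZVP should lie within 6.0 kcal/mol of that: in the class itself that held for eight of ten or more of the steps. This step's own barriers, 39.9 kcal/mol at B3LYP-D3(BJ)/def2-SVP and 44.8 kcal/mol at ωB97M-V/def2-TZVP, differ by 4.9 kcal/mol; adding the median gives 40.2 kcal/mol and leaves 4.6 kcal/mol: within the allowance. This step is itself among the 155 steps counted.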